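Start from the drawing alone: `[O:1]=[CH2:8].NN(O)[NH:6][CH3:5]>>[CH3:8][OH:1].NN(O)[N:6]=[CH2:5]`. The forecaster thought of a concerted double hydrogen transfer through one cyclic arrangement. In the drawing H6 leaves N6 for C8 and H5 leaves C5 for O1. The bonds C8-H6 and O1-H5 form, and H6-N6 and H5-C5 break. C5-N6 rises to a double bond, and C8-O1 drops to a single bond.

What would such a move cost? The forecaster judged the polarity awkward. The hydrogen landing on C8 would come from nitrogen, which should normally part with it as a proton. The hydrogen going to O1 would come from a carbon whose hydrogens were expected to be only weakly acidic. The substituents on the neighbouring nitrogen were expected to help somewhat. The forecaster concluded that the transfer should still be costly with one hydrogen moving against its charge preference. What shape should the saddle point have? The forecaster argued that a roughly thermoneutral step with both hydrogens in flight should have a central transition state. H6 was expected to sit about midway. The forming bond to carbon should be somewhat longer than a normal one, and the breaking bond to nitrogen should be stretched.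

The calculation can now be asked, one item at a time. What has to be settled at the outset is who carries what. Partner A is `[CH3:5][NH:6]N(N)O`, which bears H5, C5, N6 and H6, and partner B is `[CH2:8]=[O:1]`, which bears O1 and C8. Does the path pause anywhere on the way? The path has a single stage.

How high is the climb? Barriers are counted from the complex of the two partners; unless something else is named they are given in electronic energy, in the gas phase, at M06-2X/def2-TZVP//B3LYP-D3(BJ)/def2-SVP. Start with the separated molecules, where the calculation gives a barrier in electronic energy above the separated molecules at B3LYP-D3(BJ)/def2-SVP in the gas phase that comes to 40.9 kcal/mol. What is that figure made of? The 52.8 kcal/mol of electronic energy to distort partner A, the 15.9 kcal/mol of electronic energy to distort partner B and the electronic interaction energy of -27.8 kcal/mol between them add up to the barrier of 40.9 kcal/mol in electronic energy above the separated molecules at B3LYP-D3(BJ)/def2-SVP in the gas phase. Which partner pays the dearer price for its new shape? The electronic distortion energy of partner B at B3LYP-D3(BJ)/def2-SVP in the gas phase, 15.9 kcal/mol, is smaller than that of partner A, 52.8 kcal/mol. The height that answers the question comes next: a barrier in electronic energy above the complex of the two partners at M06-2X/def2-TZVP//B3LYP-D3(BJ)/def2-SVP in the gas phase that comes to 49.7 kcal/mol. The blind forecast of 40.0 kcal/mol for the barrier in electronic energy above the complex of the two partners at M06-2X/def2-TZVP//B3LYP-D3(BJ)/def2-SVP in the gas phase was 9.7 kcal/mol too low.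

Now H6 on its way between the two heavy atoms. For the bond that H6 makes to C8, the calculation has C8-H6 measuring 1.11 Å at the product end of the path and C8-H6 measuring 1.35 Å at the transition state. The forecast of 1.45 Å for C8-H6 was 0.10 Å too long, which counts as a hit. The bond that H6 leaves has H6-N6 measuring 1.02 Å at the reactant end of the path and H6-N6 measuring 1.28 Å at the transition state. The forecast of 1.28 Å for H6-N6 was exactly right, which counts as a hit.

What of the other hydrogen, H5? The optimised structure has H5-C5 measuring 1.36 Å and O1-H5 measuring 1.20 Å. Do the two departures go along with each other? Along the path H5-C5 and H6-N6 change together.

Which pair of frontier orbitals lies closer? The gap from the HOMO of partner A to the LUMO of partner B at B3LYP-D3(BJ)/def2-SVP, 4.4 eV, is smaller than the gap from the HOMO of partner B to the LUMO of partner A at B3LYP-D3(BJ)/def2-SVP, 8.8 eV. Where does the charge go? Bond orders are Wiberg bond orders in the IAO basis and charges are IAO charges, at B3LYP-D3(BJ)/def2-SVP. Partner A has given up 0.29 e of charge at the transition state, and partner B has taken up 0.29 e of charge at the transition state.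

One question remains: how far have the bonds come at the saddle point? On the carbon and oxygen side of the ring, the bond order of C8-H6 at the transition state, 0.44, and that of O1-H5, 0.47, are about the same. On the side of the bonds that break, the bond order of H5-C5 at the transition state, 0.42, is smaller than that of H6-N6, 0.48. As a share of the whole change, the four forming and breaking bonds have made 52% of their change in bond order on average at the transition state. The blind forecast that the transition state would be central holds: the transition state is central.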